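`[BH3-:7][NH3+:1].C1CC([N:8]=[CH2:3])C1`

Look at the two partners as drawn. The imine nitrogen N8 carries a ring of four carbons through one ring carbon, and its double-bond partner C3 is a plain methylene end. In the amine borane, N1 holds three hydrogens and a formal plus charge, B7 holds three hydrogens and a formal minus charge, and N1 and B7 are bonded to each other. The reaction as drawn is `[BH3-:7][NH3+:1].C1CC([N:8]=[CH2:3])C1>>[BH2:7][NH2:1].C1CC([NH:8][CH3:3])C1`. The step drawn here, read from left to right, is a transfer of two hydrogens from an amine borane to an imine. On the nitrogen side, H1-N1 breaks and H1-N8 forms. On the boron side, B7-H7 breaks and H7-C3 forms. C3-N8 drops to a single bond. New on the right are a neutral boron-nitrogen species, with two hydrogens each on B7 and N1, and a secondary amine, where N8 now bears the former H1 and C3 is a methyl group. One level throughout, B3LYP-D3(BJ)/def2-SVP, gas phase, geometries and harmonic frequencies included; in this class two molecules meet at the saddle point; each barrier is taken from the separated molecules. No vibration is ever at rest; what all of them keep at absolute zero is the zero-point energy, and its change enters the barrier. This step has an electronic barrier of 4.6 kcal/mol; with zero-point energy it stands at 3.2 kcal/mol: a correction of -1.4 kcal/mol. -1.3 kcal/mol is the median correction over 78 of the class's steps, and -1.9 kcal/mol to -0.8 kcal/mol holds four in five of them; the step told here lies inside that range. A margin of 0.6 kcal/mol around the electronic barrier less 1.3 kcal/mol took in at least four in five of these steps: keep it for a further step. On this step the rule predicts 3.3 kcal/mol, the calculation finds 3.2 kcal/mol, 0.1 kcal/mol away, inside the margin. This step's electronic barrier is better taken from ωB97M-V/def2-TZVP, which on the same geometries gives 12.6 kcal/mol.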